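What could the forecaster see, and what could it not? It had the structures and the bonds that change in front of it, and no number of the calculation. The reaction as drawn is `C1CCCN(C1)CCC[N:2](Cc1c(C)[n+]([O-])on1)CCC[CH2:3][Br:9]>>C1CC[N+:2]([CH2:3]1)(Cc1no[n+](c1C)[O-])CCCN1CCCCC1.[Br-:9]`. The change drawn is a displacement of bromide by an amine of the same chain, which closes a ring. In the reactant, N2 is a neutral amine nitrogen and C3 is the terminal carbon of the chain that bears Br9. N2-C3 forms and C3-Br9 breaks. The drawn product holds a five-membered ring around a positive nitrogen, and a bromide ion stands apart from it.

What has to be known about this step? Three things: the height of the barrier and the two changing lengths at the saddle point. The forecaster reasoned that two neutral centres must become a cation and a bromide here, with nothing around them to stabilise the charges. It argued that this separation of charge should be the main cost of the barrier. It thought that attraction within the developing ion pair would be the only offset. It judged bromide a good leaving group and C3 an open primary carbon, and it reasoned that both should help. The forecaster expected a late transition state with a strongly stretched C3-Br9. It reasoned that the ring constraint and the need for charge separation would demand a close approach of N2 to C3.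

Where do the numbers come from? The energies and structures were produced by a neural network potential, OrbMol v2. The measure is gas-phase electronic energy, from the minimum on the reactant side, unless noted.

How large is the barrier, then? The ring closure carries a barrier of 27.4 kcal/mol. The blind guess of 24.0 kcal/mol for the barrier ended up 3.4 kcal/mol too low. The barrier is that of a single initial conformer.

And what does the closure release? The calculation places a -5.1 kcal/mol reaction energy, between the minima at either end, with the products still together as an ion pair on this step.

What does the saddle point look like? Wiberg bond orders were taken from GFN2-xTB. The optimised structure has an N2-C3 bond order of 0.36 at the saddle point and a C3-Br9 bond order of 0.52.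

Which distances lie behind those bond orders? For the breaking bond, the computed values are a C3-Br9 distance of 1.95 Å in the path's first minimum and a C3-Br9 distance of 2.54 Å in the transition structure. The guess of 2.60 Å for C3-Br9 ended up 0.06 Å too long.

And the forming bond? The calculation sets an N2-C3 distance of 1.51 Å at the product end against an N2-C3 distance of 1.99 Å in the transition state. On this distance, the guess of 2.10 Å for N2-C3 came out 0.11 Å too long. The potential was fitted to ωB97M-V/def2-TZVPD.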